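Made and broken in `C[Si](C)(C)[C:1]1=[CH:6][CH2:7][CH:5]=[CH:3][CH2:10]1>>C[Si](C)(C)[c:1]1[cH:6][cH:7][cH:5][cH:3][cH:10]1.[H][H]`: H7-H10 forms, H7-C7 and C10-H10 break. The step drawn here, read from left to right, is a loss of dihydrogen from a cyclohexa-1,4-diene to an arene. The reactant is a six-membered carbon ring with a trimethylsilyl group on C1, and the ring runs C1, C6, C7, C5, C3, C10 and back to C1. C6-C1 and C3-C5 are drawn double; C7-C6, C7-C5, C10-C3 and C1-C10 are drawn single. C7 and C10 are the two methylene carbons, opposite each other across the ring: C7 sits between C6 and C5, C10 between C3 and C1. C7 carries H7 and one other hydrogen, C10 carries H10 and one other hydrogen. C1 has no hydrogen; C6, C5 and C3 have one each. Of the products, dihydrogen is H7 joined to H10, and trimethylsilylbenzene is new in its benzene ring, whose six ring bonds are drawn alike, with C7 and C10 now bearing one hydrogen each. Geometries from B3LYP-D3(BJ)/def2-SVP; on them electronic energies in the gas phase, barriers from the reactant at its lowest located minimum. At B3LYP-D3(BJ)/def2-SVP this step's barrier is 44.7 kcal/mol, at B3LYP-D3(BJ)/def2-TZVP 44.9 kcal/mol: a move by +0.2 kcal/mol. For that change the class's median is +0.4 kcal/mol over 100 steps computed alike; eight of ten lie between +0.2 kcal/mol and +0.6 kcal/mol; this step lies at the lower edge of that span. The barrier at B3LYP-D3(BJ)/def2-TZVP of a next step computed alike is estimated by its barrier at B3LYP-D3(BJ)/def2-SVP with the class's median added, give or take 0.2 kcal/mol: eight of ten or more of the counted steps lay inside. If nothing is added, this step's barrier at B3LYP-D3(BJ)/def2-SVP is 0.2 kcal/mol off the one at B3LYP-D3(BJ)/def2-TZVP; the class's median added gives a sum of 45.1 kcal/mol, 0.2 kcal/mol away: within the allowance. This step is itself among the 100 steps counted.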